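Let us read the board before anything moves: `CC(=O)/[CH:6]=[CH:3]/[CH:7]=[CH2:9].c1cc(C[CH:1]=[O:4])co1>>CC(=O)[C@H:6]1[CH:3]=[CH:7][CH2:9][C@H:1](Cc2ccoc2)[O:4]1`. An acetyl group sits on C6, one end of the four-carbon chain C6, C3, C7, C9, and the other end, C9, is a methylene end. In the other molecule C1 is the aldehyde carbon, double-bonded to O4, and it carries a methylene group joined to a furan ring. We draw C9-C1 and C6-O4 as new bonds, so a six-membered ring closes. C1-O4, C3-C6 and C9-C7 each drop to a single bond, and C7-C3 rises to a double bond. The step drawn here, read from left to right, is a hetero-Diels-Alder reaction of a diene with a heterodienophile. The transition state we discuss is exo and s-cis: the non-reacting carbonyl group on C6 has its oxygen on the same side of its bond to C6 as the double bond C3-C6.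

The forecaster reasoned that the acetyl group would leave the diene electron-poor. The forecaster judged the aldehyde an unactivated dienophile. The forecaster argued that neither partner would be well matched to the other. It reasoned that a carbonyl dienophile should be sluggish without a catalyst because its carbon-oxygen pi bond would be strong. The forecaster reasoned that a carbon-carbon pi bond and a carbon-oxygen pi bond would be traded for two new sigma bonds. It reasoned that the ring alkene would lose its conjugation with the acetyl group. The forecaster concluded that the step should release less energy than an all-carbon cycloaddition.

So how high is the pass? Energies are given in electronic energy at ωB97M-V/def2-TZVP//B3LYP-D3(BJ)/def2-SVP in the gas phase and a barrier is counted from the separated molecules, unless something else is named. The climb comes out as a 25.1 kcal/mol barrier at ωB97M-V/def2-TZVP//B3LYP-D3(BJ)/def2-SVP in the gas phase, in electronic energy, above the separated molecules. The blind forecast of 27.0 kcal/mol for the barrier in electronic energy above the separated molecules at ωB97M-V/def2-TZVP//B3LYP-D3(BJ)/def2-SVP in the gas phase came out 1.9 kcal/mol too high, which counts as a hit.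

From where do we count that climb? Two partners offer two starting points: the separated molecules and the complex that they form. The other count gives a 30.9 kcal/mol barrier at ωB97M-V/def2-TZVP//B3LYP-D3(BJ)/def2-SVP in the gas phase, in electronic energy, above the complex of the two partners. Counted from the complex of the two partners the barrier in electronic energy at B3LYP-D3(BJ)/def2-SVP in the gas phase is 7.6 kcal/mol higher than counted from the separated molecules. One caution: in a basis of this size each partner borrows the other's basis functions once the two are close, which lowers the complex and the transition state by a few kcal/mol against the separated molecules (basis-set superposition).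

Now we keep the structures and change the method. Level after level on the same structures (the saddle point and the minima on both sides, from B3LYP-D3(BJ)/def2-SVP), the barrier in electronic energy above the separated molecules in the gas phase reads 19.9 kcal/mol at B3LYP-D3(BJ)/def2-SVP, 18.9 kcal/mol at B3LYP-D3(BJ)/6-31G(d), 24.4 kcal/mol at ωB97X-D/6-311+G(d,p) and 25.1 kcal/mol at ωB97M-V/def2-TZVP. We take the shifts one at a time. With B3LYP-D3(BJ)/def2-SVP as the reference, B3LYP-D3(BJ)/6-31G(d)//B3LYP-D3(BJ)/def2-SVP moves the barrier, counted from the separated molecules, by no more than 1.0 kcal/mol, in electronic energy in the gas phase: the two values count as about the same. With B3LYP-D3(BJ)/def2-SVP as the reference, ωB97X-D/6-311+G(d,p)//B3LYP-D3(BJ)/def2-SVP gives a barrier, counted from the separated molecules, that is 4.5 kcal/mol higher, in electronic energy in the gas phase.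

Last, we put a continuum around the molecules. Going from the gas phase to a conductor-like polarizable continuum model of toluene at B3LYP-D3(BJ)/def2-SVP, in electronic energy, raises the barrier, counted from the separated molecules, by 1.5 kcal/mol, and going from the gas phase to the SMD (solvation model based on density) continuum model of toluene at B3LYP-D3(BJ)/def2-SVP, in electronic energy, raises the barrier, counted from the separated molecules, by 1.7 kcal/mol. With the other pair of models, going from the gas phase to a conductor-like polarizable continuum model of acetonitrile at B3LYP-D3(BJ)/def2-SVP, in electronic energy, raises the barrier, counted from the separated molecules, by 2.7 kcal/mol, and going from the gas phase to the SMD (solvation model based on density) continuum model of acetonitrile at B3LYP-D3(BJ)/def2-SVP, in electronic energy, raises the barrier, counted from the separated molecules, by 2.5 kcal/mol.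

Where does the step lead? The path shows a -19.7 kcal/mol reaction energy at ωB97M-V/def2-TZVP//B3LYP-D3(BJ)/def2-SVP in the gas phase, in electronic energy, between the minima at the two ends of the path. The step also has a -16.0 kcal/mol reaction energy at B3LYP-D3(BJ)/def2-SVP in the gas phase, in electronic energy, between the minima at the two ends of the path. The two sides show a -27.2 kcal/mol reaction energy at ωB97M-V/def2-TZVP//B3LYP-D3(BJ)/def2-SVP in the gas phase, in electronic energy, between the separate, relaxed molecules of the two sides. The blind forecast of -16.0 kcal/mol for the reaction energy in electronic energy between the separate, relaxed molecules of the two sides at ωB97M-V/def2-TZVP//B3LYP-D3(BJ)/def2-SVP in the gas phase came out 11.2 kcal/mol too high.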